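`O=[C:6]1[CH2:1][CH:3]=[CH:4][CH2:5][O:2]1>>O=[C:6]=[O:2].[CH2:1]=[CH:3][CH:4]=[CH2:5]`

`CC(=O)N(C)[C:3]1=[CH:4][CH2:5][O:2][C:6](=O)[CH2:1]1>>CC(=O)N(C)[C:3]([CH:4]=[CH2:5])=[CH2:1].O=[C:6]=[O:2]`

One class holds both reactions shown: taken from left to right as drawn, either one is a retro-hetero-Diels-Alder loss of carbon dioxide from a 3,6-dihydro-2-pyranone to a diene.

Both the hydrogen member and the acetyl(methyl)amino member have on the left-hand side one six-membered ring with an oxygen atom in it, and on the right-hand side two molecules: carbon dioxide and an open-chain diene. The ring runs from the carbonyl carbon C6 through C1, C3, C4 and C5 to the ring oxygen O2, which is bonded to C6; its one carbon-carbon double bond is C3-C4. On the right-hand side, C6 and O2 stand in carbon dioxide, and C1, C3, C4 and C5 make up the chain of the diene. The bonds C1-C6 and C5-O2 break. C1-C3 rises to a double bond, C4-C5 rises to a double bond, O2-C6 rises to a double bond, and C3-C4 drops to a single bond. The one group changed is the substituent on C3: a hydrogen atom in the hydrogen member, and in the acetyl(methyl)amino member the acetyl(methyl)amino group, bonded through its nitrogen. On the left-hand side it sits on C3, an atom of the ring double bond, next to C1, whose bond to C6 breaks. On the right-hand side it sits on C3 of the diene, an inner carbon between C1 and C4.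

Which member has the lower, that is the more negative, reaction energy is said only for differences above 1.0 kcal/mol; for both members the reaction energy is taken between the separate, relaxed molecules of the two sides, right-hand side less left-hand side; neither the level nor the medium changes: each number is a reaction energy at B3LYP-D3(BJ)/def2-SVP in the gas phase; the structures of reactants and products were optimised once, at B3LYP-D3(BJ)/def2-SVP, and their harmonic frequencies come from that level too; in the free energies the temperature is 298.15 K and each molecule is an ideal gas at 1 atm; both reactions split one molecule into two; the entropy gained with the new free motion enters only the free energy, with a minus sign.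

In electronic energy, 1.4 kcal/mol is computed as the reaction energy of the hydrogen member, 1.4 kcal/mol as that of the acetyl(methyl)amino member; the two are the same to the tenth: too close to call.

Taken in free energy, the reaction energy is -12.2 kcal/mol in the hydrogen member's case and -14.1 kcal/mol in the acetyl(methyl)amino member's: a difference of 1.9 kcal/mol, and the acetyl(methyl)amino member lies lower.

Run the acetyl(methyl)amino member's reaction forwards and the hydrogen member's backwards, on paper: the energy of that exchange is the acetyl(methyl)amino member's reaction energy less the hydrogen member's.

The hydrogen member's reaction energy shifts by -13.6 kcal/mol between electronic energy and free energy; the acetyl(methyl)amino member's shifts by -15.5 kcal/mol; the difference between the two changes by 1.9 kcal/mol, from 0.0 kcal/mol to -1.9 kcal/mol.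

The count for this class covers 300 pairs built from 247 reactions: this change of the kind of energy shifts a reaction energy by 14.4 kcal/mol and the difference within a pair by 0.5 kcal/mol, median sizes; in eight pairs out of ten the difference changes by at most 1.2 kcal/mol; ranking is possible in electronic energy for 215 pairs: in free energy the ranking comes out the same in 176, opposite in 1, too close to call in 38; this pair was itself counted.

For a pair of the class that was not counted, take the difference in free energy to be its value in electronic energy: within 1.2 kcal/mol of that value eight times out of ten; the lower member stays the lower in 176 of 215 pairs that can be ranked; one reaction energy alone shifts by 14.4 kcal/mol in the median, at least double the 0.5 kcal/mol of a difference; the counts compare one setting with the other and give no verdict on the harmonic treatment.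

This pair's own difference changes by 1.9 kcal/mol between the two settings, outside the rule's 1.2 kcal/mol; the call is too close in electronic energy; in free energy the lower reaction energy belongs to the acetyl(methyl)amino member.

How often such an estimate holds was counted on some computed cases of the class; for further cases it may hold less often.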